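`[CH3:9][OH:7].CC(C)[N:2]=[CH2:8]>>[CH2:9]=[O:7].CC(C)[NH:2][CH3:8]`

`[CH3:9][OH:7].Fc1ccccc1[N:2]=[CH2:8]>>[CH2:9]=[O:7].Fc1ccccc1[NH:2][CH3:8]`

The two reactions drawn here belong to one class: read from left to right, each is an uncatalysed transfer of two hydrogens from an alcohol to an imine.

The two structures differ at one position, the group on N2. The isopropyl member carries an isopropyl group there, and the 2-fluorophenyl member carries a benzene ring whose fluorine stands on the ring carbon next to the one bonded to N2. N2 is itself a reacting atom, and the changed group is bonded directly to it; the fluorine lies further off, within that group. The alcohol in both reactions is methanol, with C9 as its carbon, O7 as its oxygen, H7 on O7 and H9 on C9. The imine has a double bond between N2 and its methylene carbon C8. In both reactions H9-C9 and O7-H7 break, while H9-C8 and H7-N2 form. C9-O7 rises to a double bond, and C8-N2 drops to a single bond. Methanol becomes formaldehyde in both members. The other product is a secondary amine in which N2 bears the former H7 and a methyl group made up of C8 and the former H9. Its third substituent on N2 is the isopropyl group in the isopropyl member and the 2-fluorophenyl group in the 2-fluorophenyl member.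

Two barriers that lie 1.0 kcal/mol or less apart count as too close to call; the two barriers have the same kind of zero: the separated molecules; all barriers here are electronic energies in the gas phase; each structure is the one optimised at B3LYP-D3(BJ)/def2-SVP, whatever the level of its energy. At B3LYP-D3(BJ)/def2-SVP the barrier is 18.3 kcal/mol for the isopropyl member and 16.8 kcal/mol for the 2-fluorophenyl member; the gap is 1.5 kcal/mol, and the lower barrier is the 2-fluorophenyl member's. At ωB97M-V/def2-TZVP, the isopropyl member has a barrier of 30.1 kcal/mol and the 2-fluorophenyl member one of 28.1 kcal/mol, a gap of 2.0 kcal/mol with the 2-fluorophenyl member as the lower. Set against B3LYP-D3(BJ)/def2-SVP, ωB97M-V/def2-TZVP moves the isopropyl member's barrier by +11.8 kcal/mol and the 2-fluorophenyl member's by +11.3 kcal/mol; the gap between the two, counted as the 2-fluorophenyl member's barrier less the isopropyl member's, changes from -1.5 kcal/mol to -2.0 kcal/mol, by 0.5 kcal/mol. Across 166 counted pairs of 154 reactions in this class, a gap moves by 0.4 kcal/mol in the median where a barrier moves by 10.8 kcal/mol (sizes alone), and by 0.7 kcal/mol or less in eight pairs of ten; of the 95 pairs whose gap is called at B3LYP-D3(BJ)/def2-SVP, the order at ωB97M-V/def2-TZVP is the same in 77, the reverse in none and too close to call in 18; the count takes in this pair too. Turning to a further pair of the class, the gap at B3LYP-D3(BJ)/def2-SVP carries over to ωB97M-V/def2-TZVP as it is, within 0.7 kcal/mol in eight cases of ten; the barriers themselves move at least twice as far: 10.8 kcal/mol in the median against 0.4 kcal/mol; how true either level is lies outside these numbers. Here the gap moves by 0.5 kcal/mol, which is within the allowance of 0.7 kcal/mol; the pair's order holds: the 2-fluorophenyl member has the lower barrier at B3LYP-D3(BJ)/def2-SVP and at ωB97M-V/def2-TZVP.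

How often such an estimate holds was counted on some computed cases of the class; for further cases it may hold less often.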